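`Br[C:7]#[N+:1][O-:5].COC(=O)[C:6]#[C:8]C(F)(F)F`

Which bonds change between the labelled atoms when this nitrile oxide meets this alkyne, and what do the two molecules make? Bromine sits directly on C7 of the nitrile oxide `Br[C:7]#[N+:1][O-:5]`, and C7 is joined to N1, which carries O5 at the end of the chain. The alkyne `COC(=O)[C:6]#[C:8]C(F)(F)F` has a methyl ester group on C6 and a trifluoromethyl group on C8. The product as drawn is `COC(=O)[c:6]1[c:7](Br)[n:1][o:5][c:8]1C(F)(F)F`. The step drawn here, read from left to right, is a 1,3-dipolar cycloaddition of a nitrile oxide to an alkyne.

The nitrile oxide is an open chain of bromine, C7, N1 and O5, with a triple bond drawn between C7 and N1, a formal positive charge on N1 and a formal negative charge on O5. The alkyne has its triple bond between C6 and C8, and neither of these carbons bears hydrogen: each carries one substituent. Two bonds form. The new bond C7-C6 links the carbon of the nitrile oxide to the alkyne carbon that bears the ester group. The new bond O5-C8 links the oxygen to the alkyne carbon that bears the trifluoromethyl group. At the saddle point the reacting atoms C7, N1, O5, C8 and C6 form a ring of five atoms. C7-N1, a triple bond in the nitrile oxide, is a ring bond in the product, and C6-C8, a triple bond in the alkyne, is a ring bond there too. The formal charges on N1 and O5 are absent from the drawn product. Its new five-membered ring has N1 and O5 as neighbours, and in that ring C7 bears bromine, C6 the ester group and C8 the trifluoromethyl group.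

B3LYP-D3(BJ)/def2-SVP, gas phase, for energies, geometries and harmonic frequencies alike; in this class two molecules meet at the saddle point, and both barriers count from the separated molecules. Zero-point energy is what a molecule's vibrations keep at absolute zero; a barrier takes in its change from starting point to saddle point. 4.3 kcal/mol in electronic energy, 4.7 kcal/mol with zero-point energy: a correction of +0.4 kcal/mol. In the 118 reactions counted for this class the median correction is +0.6 kcal/mol, four in five from +0.3 kcal/mol to +1.0 kcal/mol. For a further reaction of the class: its electronic barrier plus 0.6 kcal/mol, margin 0.4 kcal/mol: enough in at least four of five counted reactions. 4.3 kcal/mol plus 0.6 kcal/mol makes 4.9 kcal/mol; computed: 4.7 kcal/mol; the gap, 0.2 kcal/mol, lies inside the margin.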